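Two bonds have to break in `CC(C)Oc1ccc(-[n:5]2[n:4][n:7][c:1](C)[n:9]2)cc1>>CC(C)Oc1ccc([N-:5][N+:9]#[C:1]C)cc1.[N:7]#[N:4]`: C1-N7 and N5-N4. None has to form between atoms that start apart. Take the left side as drawn. It is a five-membered ring of one carbon and four nitrogens, a tetrazole. C1 is the carbon, and it carries a methyl group. N5 carries a benzene ring, and that benzene ring has an isopropoxy group on the carbon opposite N5. Walking round the ring from N5, one meets N4, then N7, then C1, then N9, and N9 is a neighbour of N5 again.

Now cut the ring at the two bonds named above, and it falls into two fragments. One fragment holds N4 and N7, and it leaves as a molecule of dinitrogen, drawn on the right with a triple bond at N4-N7. The other fragment is a chain of three atoms, N5, N9 and C1, still attached to the benzene ring at N5 and still carrying the methyl group at C1. In that chain C1-N9 is drawn as a triple bond, N9 carries a formal positive charge and N5 a formal negative charge. The tetrazole as drawn carries no formal charges, and both sides of the arrow are neutral overall. The product that keeps the benzene ring is a nitrile imine. The isopropoxy group and the benzene ring hold no labelled atoms, and they come through the step as they went in.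

What I want to know before planning around this step is the height of the barrier: how much energy does it take to reach the saddle point between the tetrazole and these two products?

Energies are electronic, at B3LYP-D3(BJ)/def2-SVP; the barrier is counted from the minimum at the reactant end of the path; each number in a solvent rests on single points at the gas-phase geometries and is set against the gas phase; 0.5 kcal/mol or less counts as about the same. For opening this ring and releasing dinitrogen, the calculation gives a barrier of 40.1 kcal/mol in the gas phase. Acetonitrile raises the barrier by 1.1 kcal/mol in the conductor-like model and raises it by 1.9 kcal/mol in SMD. Toluene raises the barrier by 0.7 kcal/mol in the conductor-like model and raises it by 1.5 kcal/mol in SMD. Acetonitrile and toluene leave the barrier about where the other does, 0.4 kcal/mol apart, both in the conductor-like model. By charge is meant the IAO charge. The labelled atoms are the ring carbon C1 and the four ring nitrogens N4, N5, N7 and N9, and the bonds that change at them are C1-N7, N5-N4, C1-N9 and N4-N7. Signs aside, the labelled atoms bear 0.52 e less charge at the transition state than at the reactant end of the path. Take 100 steps computed alike whose labelled atoms bear over 0.10 e less charge, signs aside, at the transition state: acetonitrile in the conductor-like model lowers the barrier in 31 of them, leaves it about the same in 35 and raises it in 34; this step is among the 34 with the higher barrier; in SMD acetonitrile raises this step's barrier.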